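`C/[N:7]=[C:3](\C)[O:5][C:6](=O)O`

Two bonds carry this step: C6-N7 forms and C6-O5 breaks. In the starting material `C/[N:7]=[C:3](\C)[O:5][C:6](=O)O` the carboxyl carbon C6 hangs on O5, and O5 is attached to C3, the carbon that is drawn with a double bond to N7. In the product `C[N:7]([C:6](=O)O)[C:3](C)=[O:5]` the same carboxyl group is attached to N7. Alongside this move, C3-O5 rises to a double bond and C3-N7 drops to a single bond. So the carboxyl group travels from oxygen to nitrogen across one carbon, and an imidate-type ester turns into an acylated nitrogen. At the saddle point the reacting atoms C3, O5, C6 and N7 form a ring of four atoms.

The saddle point and the minima on both sides of it were optimised at B3LYP-D3(BJ)/def2-SVP. The other two levels are single points on those structures. What does a chemist who reads one barrier for this migration need to ask? How high is the climb at the level of the geometries, and what does each of the other two levels give for it? How far does the number move when the level is changed?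

A word on bookkeeping comes before any energy: barriers are counted from the minimum at the reactant end of the path; unless something else is named they are given in electronic energy, in the gas phase, at B3LYP-D3(BJ)/def2-SVP.

For the climb to the four-membered ring, the calculation gives the following: with the saddle point and the minima on both sides kept as optimised at B3LYP-D3(BJ)/def2-SVP, the barrier in electronic energy above the minimum at the reactant end of the path in the gas phase comes to 25.8 kcal/mol at M06-2X/def2-TZVP, 23.2 kcal/mol at ωB97M-V/def2-TZVP and 21.9 kcal/mol at B3LYP-D3(BJ)/def2-SVP.

Next come the energies between the two ends of the path. At the level of the geometries the calculation gives a reaction energy of -28.6 kcal/mol in electronic energy between the minima at the two ends of the path at B3LYP-D3(BJ)/def2-SVP in the gas phase. The first of the single-point levels gives a reaction energy of -23.8 kcal/mol in electronic energy between the minima at the two ends of the path at M06-2X/def2-TZVP//B3LYP-D3(BJ)/def2-SVP in the gas phase. The second gives a reaction energy of -24.7 kcal/mol in electronic energy between the minima at the two ends of the path at ωB97M-V/def2-TZVP//B3LYP-D3(BJ)/def2-SVP in the gas phase.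

Now the shifts of the barrier against the level of the geometries, in the same order of levels. According to the calculation, going from B3LYP-D3(BJ)/def2-SVP to M06-2X/def2-TZVP//B3LYP-D3(BJ)/def2-SVP, in electronic energy in the gas phase, raises the barrier, counted from the minimum at the reactant end of the path, by 3.9 kcal/mol. For the other functional, going from B3LYP-D3(BJ)/def2-SVP to ωB97M-V/def2-TZVP//B3LYP-D3(BJ)/def2-SVP, in electronic energy in the gas phase, raises the barrier, counted from the minimum at the reactant end of the path, by 1.3 kcal/mol.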